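The cyanomethyl member is `CS[C:2](=[S:7])[O:4][CH2:8][CH2:1]CC#N>>CS[C:2]([SH:7])=[O:4].N#CC[CH:1]=[CH2:8]`, and the 2-fluorophenyl member is `CS[C:2](=[S:7])[O:4][CH2:8][CH2:1]c1ccccc1F>>CS[C:2]([SH:7])=[O:4].Fc1ccccc1[CH:1]=[CH2:8]`. The pair shown is made of two reactions of a single class: each time, from left to right as drawn, a Chugaev elimination.

The single change: C1 carries a cyanomethyl group in the cyanomethyl member and a 2-fluorophenyl group in the 2-fluorophenyl member. Left-hand side, both members: one molecule. C2 bears a methylsulfanyl group, is double-bonded to S7 and singly bonded to O4. O4 is bonded to C8, a methylene carbon, and C8 is bonded to C1, which holds H1. Right-hand side, both members: two molecules. One is the same in the two reactions, with O4 now double-bonded to C2 and S7 a thiol sulfur holding H1. The other is an alkene built on C1 and C8. H1-S7 is the new bond. H1-C1 and C8-O4 are lost. C1-C8 rises to a double bond, O4-C2 rises to a double bond, and C2-S7 drops to a single bond. The changed group stands directly on C1 on both sides: on the left on the carbon that holds H1, on the right on an alkene carbon. In the cyanomethyl member the atom joined to C1 is a methylene carbon bearing the cyano group; in the 2-fluorophenyl member it is a ring carbon, with fluorine on the next ring carbon.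

Right-hand side less left-hand side, taken between the separate, relaxed molecules of the two sides: that is either member's reaction energy; reactants and products keep the structures optimised at B3LYP-D3(BJ)/def2-SVP, where their harmonic frequencies are computed as well; the level B3LYP-D3(BJ)/def2-SVP and the gas phase are common to the four reaction energies; reaction energies are ranked with their signs, the more negative being the lower, and not ranked at 1.0 kcal/mol or less apart; each free energy is that of ideal gases at 1 atm and 298.15 K; one molecule ends as two in both reactions: translation and rotation are gained at the cost of vibration, a gain of entropy that the free energy counts and the electronic energy does not. Taken in electronic energy, the reaction energy is 16.0 kcal/mol in the cyanomethyl member's case and 14.9 kcal/mol in the 2-fluorophenyl member's; the 2-fluorophenyl member's reaction energy is the lower of the two, by 1.1 kcal/mol. In free energy, -2.4 kcal/mol is computed as the reaction energy of the cyanomethyl member, -4.0 kcal/mol as that of the 2-fluorophenyl member: a difference of 1.6 kcal/mol, and the 2-fluorophenyl member lies lower. The difference, the 2-fluorophenyl member's reaction energy less the cyanomethyl member's, is itself a reaction energy: that of a formal exchange, the 2-fluorophenyl member's reaction run forwards and the cyanomethyl member's run backwards. The shifts from electronic energy to free energy are -18.4 kcal/mol (the cyanomethyl member) and -18.9 kcal/mol (the 2-fluorophenyl member); with its sign, the difference is -1.1 kcal/mol before and -1.6 kcal/mol after the change, 0.5 kcal/mol apart. The count for this class covers 124 pairs built from 141 reactions: the median sizes are 18.4 kcal/mol for the shift of a reaction energy and 0.6 kcal/mol for the change of a difference; in eight pairs out of ten the change stays at 1.0 kcal/mol or less; for the 96 pairs that can be ranked in electronic energy, the ranking in free energy is the same in 85, reversed in none and too close to call in 11; the pairs counted for the class include this pair. If a pair is a new one of this class, the difference in electronic energy serves as the estimate in free energy, to within 1.0 kcal/mol eight times out of ten; the ranking is kept in 85 of 96 ranked pairs; single reaction energies are shifted at least twice as much, 18.4 kcal/mol against 0.6 kcal/mol in the median; what is measured is the change of the kind of energy, not the error of the harmonic treatment. Carried over unchanged, this pair's difference would be off by 0.5 kcal/mol, within the 1.0 kcal/mol allowed; in electronic energy as in free energy, the lower reaction energy belongs to the 2-fluorophenyl member.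

How often such an estimate holds was counted on some computed cases of the class; for further cases it may hold less often.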